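We start with the bonds to be made, and we read them off the board: `C/[N+:9]([CH2-:4])=[CH:3]/[C:6](C)=O.C[C:1](CO)=[CH2:8]>>C[N:9]1[CH2:4][CH2:8][C@:1](C)(CO)[C@H:3]1[C:6](C)=O`. C3-C1 forms, C4-C8 forms, and C1-C8 and C3-N9 each drop to a single bond. The product, `CC(=O)[C@H]1N(C)CC[C@]1(C)CO`, is a ring of five atoms.

Now we make one change. The acetyl member starts from `[CH2-:4]/[N+:9](C)=[CH:3]\[C:6](C)=O`, and the ethyl member starts from `[CH2-:4]/[N+:9](C)=[CH:3]\CC`. The alkene `[CH2:8]=[C:1](C)CO` stays as it is in both. The change sits directly on C3, an atom that takes a new bond. What does that do to the barrier? What happens to the C3-C1 distance? And does C4-C8, at the other end of the dipole, respond as well?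

We fix our terms for the energies: the level is ωB97M-V/def2-TZVP//B3LYP-D3(BJ)/def2-SVP in the gas phase, the energies are given in electronic energy and a barrier is counted from the separated molecules, unless something else is named. As computed, from the acetyl member to the ethyl member the barrier in electronic energy above the separated molecules at ωB97M-V/def2-TZVP//B3LYP-D3(BJ)/def2-SVP in the gas phase goes down by 2.3 kcal/mol, from 6.3 kcal/mol to 4.0 kcal/mol.

Let us take the two transition states one bond at a time. The group stands on C3. We begin with C3-C1. In the optimised structures, C3-C1 at the transition state of the ethyl member, 2.48 Å, is shorter than that bond at the transition state of the acetyl member, 2.68 Å. Then we turn to C4-C8, the bond at the methylene end. Here C4-C8 at the transition state of the acetyl member, 2.10 Å, is shorter than that bond at the transition state of the ethyl member, 2.42 Å.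

Inside each structure we can also set the two bonds against each other. C3-C1 at the transition state of the acetyl member, 2.68 Å, is longer than C4-C8, 2.10 Å. We write the same pair on the ethyl side of the board. C4-C8 at the transition state of the ethyl member, 2.42 Å, is shorter than C3-C1, 2.48 Å.

How far has each bond come on its way to the product? For this we need one definition: by bond order is meant the Wiberg bond order in the IAO basis, at B3LYP-D3(BJ)/def2-SVP. The share of its change in bond order that C4-C8 has made at the transition state of the acetyl member, 43%, is larger than that at the transition state of the ethyl member, 29%. For C3-C1 we take the members one at a time: C3-C1 has covered 21% of the way to its product bond order at the transition state of the acetyl member, and C3-C1 has covered 26% of the way to its product bond order at the transition state of the ethyl member. Which bond is further along in each member? C4-C8 is further along than C3-C1 at the transition state of the acetyl member, and at the transition state of the ethyl member, C4-C8 and C3-C1 are about equally far along.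

Where on the path do these structures stand? The transition state is early in both members.

And where does the step end? In the calculation, the reaction energy in electronic energy between the separate, relaxed molecules of the two sides at ωB97M-V/def2-TZVP//B3LYP-D3(BJ)/def2-SVP in the gas phase for the ethyl member, -70.4 kcal/mol, is lower than that for the acetyl member, -57.7 kcal/mol.

One more pair of barriers belongs on the board: the barrier in electronic energy above the separated molecules at B3LYP-D3(BJ)/def2-SVP in the gas phase for the acetyl member, -0.5 kcal/mol, and that for the ethyl member, -0.9 kcal/mol, are about the same.

Does the C4-C8 distance at the transition state go along with the barrier here?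

In this pair the lower barrier in electronic energy above the separated molecules at ωB97M-V/def2-TZVP//B3LYP-D3(BJ)/def2-SVP in the gas phase goes with the longer C4-C8 distance at the transition state.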